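Exam question: how high is the barrier for the step that joins `CC(=[C:2]=[O:3])C(C)C` and `CO[C:9](C)=[C:7]=O` into `CO[C@@]1(C)C(=O)O/C1=C(/C)C(C)C`, and how far does that number differ from one level of theory to another?

Two bonds have to form, C9-C2 and C7-O3. Two further bonds change their order: C9-C7 drops to a single bond, and C2-O3 drops to a single bond. The labelled partners are `CC(C(C)C)=[C:2]=[O:3]` and `CO[C:9](C)=[C:7]=O`. C9 carries the methoxy group and a methyl group, and C7 keeps its own oxygen as a carbonyl group. C2 stays doubly bonded to the carbon that bears the methyl and isopropyl groups. The product therefore contains a four-membered ring of C9, C2, O3 and C7, with that double bond standing outside the ring.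

The step drawn here, read from left to right, is a [2+2] cycloaddition of two ketenes to a 4-alkylidene beta-lactone (the diketene type).

The saddle point and the minima on both sides were optimised at B3LYP-D3(BJ)/def2-SVP. The levels M06-2X/6-311+G(d,p) and ωB97X-D/6-311+G(d,p) are single points on those geometries. Three questions are open. Which barrier does each level give? What reaction energy belongs to each? By how much does each single point differ from the level of the geometry?

Unless something else is named, an energy here is an electronic energy at B3LYP-D3(BJ)/def2-SVP in the gas phase, and a barrier is counted from the separated molecules. The optimised saddle point comes with a barrier of 13.0 kcal/mol in electronic energy above the separated molecules at B3LYP-D3(BJ)/def2-SVP in the gas phase. The first single point gives a barrier of 16.9 kcal/mol in electronic energy above the separated molecules at M06-2X/6-311+G(d,p)//B3LYP-D3(BJ)/def2-SVP in the gas phase. The second single point gives a barrier of 17.6 kcal/mol in electronic energy above the separated molecules at ωB97X-D/6-311+G(d,p)//B3LYP-D3(BJ)/def2-SVP in the gas phase.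

Now the reaction energies, in the same order of levels. The level of the geometry gives a reaction energy in electronic energy between the separate, relaxed molecules of the two sides at B3LYP-D3(BJ)/def2-SVP in the gas phase that comes to -43.1 kcal/mol. The first single point gives a reaction energy in electronic energy between the separate, relaxed molecules of the two sides at M06-2X/6-311+G(d,p)//B3LYP-D3(BJ)/def2-SVP in the gas phase that comes to -42.9 kcal/mol. The second single point gives a reaction energy in electronic energy between the separate, relaxed molecules of the two sides at ωB97X-D/6-311+G(d,p)//B3LYP-D3(BJ)/def2-SVP in the gas phase that comes to -44.0 kcal/mol.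

The last question concerns the barrier alone, and the two single points are taken in turn. Set against B3LYP-D3(BJ)/def2-SVP, M06-2X/6-311+G(d,p)//B3LYP-D3(BJ)/def2-SVP raises the barrier, counted from the separated molecules, by 3.9 kcal/mol, both in electronic energy in the gas phase. For the second single point, set against B3LYP-D3(BJ)/def2-SVP, ωB97X-D/6-311+G(d,p)//B3LYP-D3(BJ)/def2-SVP raises the barrier, counted from the separated molecules, by 4.6 kcal/mol, both in electronic energy in the gas phase.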